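The ethyl member is `C[C:7]#[N+:6][CH2-:9].CC[C:2]#[CH:3]>>CC[C:2]1=[CH:3][CH2:9][N:6]=[C:7]1C`, and the ethoxy member is `C[C:7]#[N+:6][CH2-:9].CCO[C:2]#[CH:3]>>CCO[C:2]1=[CH:3][CH2:9][N:6]=[C:7]1C`. One class holds both reactions shown: taken from left to right as drawn, either one is a 1,3-dipolar cycloaddition of a nitrile ylide to an alkyne.

The single change between the two structures is the group on C2: an ethyl group in the ethyl member, an ethoxy group in the ethoxy member. The left-hand side of each reaction holds two molecules, the nitrile ylide and a terminal alkyne. In the ylide, N6 bears the positive formal charge and the methylene end C9 the negative one. The right-hand side is one neutral molecule with a five-membered ring. Its ring atoms are C2, C3, C9, N6 and C7. Two bonds form, C7-C2 and C9-C3, and none breaks. C2-C3 is triple on the left-hand side and double on the right-hand side; the carbon-nitrogen triple bond of the ylide is likewise a double bond in the ring. On both sides the changed group stands directly on C2, an atom whose bonds change: on an alkyne carbon at the left, on a ring carbon at the right. In the ethoxy member, its oxygen is the atom joined to C2.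

A difference of 1.0 kcal/mol or less is too close to call; above that, the lower reaction energy is the more negative or less positive one; the level B3LYP-D3(BJ)/def2-SVP and the gas phase are common to the four reaction energies; the same structures, optimised at B3LYP-D3(BJ)/def2-SVP, are used for both kinds of energy, and the harmonic frequencies come from that level; a reaction energy is, for both members, the difference between the separate, relaxed molecules of the two sides, left-hand side subtracted from right-hand side; in the free energies the temperature is 298.15 K and each molecule is an ideal gas at 1 atm; a product that is one molecule has less free motion than the two reactants had, and only the free energy counts that loss of entropy. The reaction energies in electronic energy are -93.1 kcal/mol (the ethyl member) and -102.9 kcal/mol (the ethoxy member); the difference comes to 9.8 kcal/mol, and the lower value belongs to the ethoxy member. In free energy, -73.9 kcal/mol is computed as the reaction energy of the ethyl member, -83.5 kcal/mol as that of the ethoxy member: the ethoxy member is lower in reaction energy by 9.6 kcal/mol. Run the ethoxy member's reaction forwards and the ethyl member's backwards, on paper: the energy of that exchange is the ethoxy member's reaction energy less the ethyl member's. The ethyl member's reaction energy shifts by +19.2 kcal/mol between electronic energy and free energy; the ethoxy member's shifts by +19.4 kcal/mol: the difference goes from -9.8 kcal/mol to -9.6 kcal/mol, a change of 0.2 kcal/mol. For 330 counted pairs from 305 reactions of the class, a reaction energy shifts by 19.2 kcal/mol in the median, a difference by 0.4 kcal/mol (sizes only); eight in ten differences change by 0.8 kcal/mol at most; a lower member is named in electronic energy in 193 pairs; in free energy that member stays lower in 169, gives way in none, and the call is too close in 24; this pair was itself counted for the class. In the case of one more pair from this class, take the difference as it stands in electronic energy and use that value in free energy: eight pairs out of ten stay within 0.8 kcal/mol; the lower member stays the lower in 169 of 193 pairs that can be ranked; a difference changes by 0.4 kcal/mol in the median, a reaction energy on its own shifts by 19.2 kcal/mol: at least twice as much; agreement between the two settings is counted; the accuracy of the harmonic treatment is a separate matter. Held against that rule, this pair's difference changes by 0.2 kcal/mol, within the rule's 0.8 kcal/mol; and the ethoxy member keeps the lower reaction energy from electronic energy to free energy.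

How often such an estimate holds was counted on some computed cases of the class; for further cases it may hold less often.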